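Student: For `Clc1cccc(C[C:2]#[CH:8])c1.C[B:7](Cl)[Cl:6]>>C[B:7](Cl)/[CH:8]=[C:2](/Cc1cccc(Cl)c1)[Cl:6]`, how high is the barrier, and how far does that number depend on the level of theory?

Tutor: Start with the bonds that have to be made and broken. C8-B7 forms, C2-Cl6 forms, and B7-Cl6 breaks. Read the two sides and you can see where each atom ends up. Cl6 moves from boron to C2, the alkyne carbon that carries the methylene link to the chlorinated ring. B7 goes to C8, the terminal carbon, which keeps its hydrogen. C8-C2 is drawn triple on the left and double on the right. Boron keeps its methyl group and its other chlorine. The step drawn here, read from left to right, is a haloboration of an alkyne, boron and the halogen adding to one side over four centres.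

The saddle point and the minima on both sides were optimised at B3LYP-D3(BJ)/def2-SVP in the gas phase. Every other level that comes up here is a single point on those geometries. That leaves three open questions. How high is the barrier at the geometry's own level? What does each of the other levels give for this same saddle point? And how far does each of those values lie from the first one?

Unless something else is named, barriers are counted from the separated molecules and given in electronic energy, in the gas phase, at B3LYP-D3(BJ)/def2-SVP. For this step, the calculation arrives at an 8.9 kcal/mol barrier in electronic energy above the separated molecules at B3LYP-D3(BJ)/def2-SVP in the gas phase. The first single point swaps only the basis set and comes to an 8.2 kcal/mol barrier in electronic energy above the separated molecules at B3LYP-D3(BJ)/6-31G(d)//B3LYP-D3(BJ)/def2-SVP in the gas phase. Keeping the basis set of the optimisation and changing the method yields an 11.8 kcal/mol barrier in electronic energy above the separated molecules at ωB97X-D/def2-SVP//B3LYP-D3(BJ)/def2-SVP in the gas phase. A level that changes both method and basis set returns a 9.4 kcal/mol barrier in electronic energy above the separated molecules at PBE0-D3(BJ)/def2-TZVP//B3LYP-D3(BJ)/def2-SVP in the gas phase. The remaining level, which changes both as well, delivers a 14.8 kcal/mol barrier in electronic energy above the separated molecules at M06-2X/6-311+G(d,p)//B3LYP-D3(BJ)/def2-SVP in the gas phase.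

What about the step as a whole, from the molecules on the left to the molecule on the right? The geometry's own level assigns it a -22.1 kcal/mol reaction energy in electronic energy between the separate, relaxed molecules of the two sides at B3LYP-D3(BJ)/def2-SVP in the gas phase. The basis set swap yields a -23.5 kcal/mol reaction energy in electronic energy between the separate, relaxed molecules of the two sides at B3LYP-D3(BJ)/6-31G(d)//B3LYP-D3(BJ)/def2-SVP in the gas phase. Taking the levels in the same order, the next entry is a -21.3 kcal/mol reaction energy in electronic energy between the separate, relaxed molecules of the two sides at ωB97X-D/def2-SVP//B3LYP-D3(BJ)/def2-SVP in the gas phase. Then comes a -22.9 kcal/mol reaction energy in electronic energy between the separate, relaxed molecules of the two sides at PBE0-D3(BJ)/def2-TZVP//B3LYP-D3(BJ)/def2-SVP in the gas phase. The series closes with a -17.3 kcal/mol reaction energy in electronic energy between the separate, relaxed molecules of the two sides at M06-2X/6-311+G(d,p)//B3LYP-D3(BJ)/def2-SVP in the gas phase.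

Now back to the saddle point, for the third question. Take the basis set swap to begin with: in electronic energy in the gas phase, the change from B3LYP-D3(BJ)/def2-SVP to B3LYP-D3(BJ)/6-31G(d)//B3LYP-D3(BJ)/def2-SVP moves the barrier, counted from the separated molecules, by 0.7 kcal/mol: the two values count as about the same. For the level that keeps the basis set of the optimisation, in electronic energy in the gas phase, the change from B3LYP-D3(BJ)/def2-SVP to ωB97X-D/def2-SVP//B3LYP-D3(BJ)/def2-SVP raises the barrier, counted from the separated molecules, by 2.9 kcal/mol. Next in the series, in electronic energy in the gas phase, the change from B3LYP-D3(BJ)/def2-SVP to PBE0-D3(BJ)/def2-TZVP//B3LYP-D3(BJ)/def2-SVP moves the barrier, counted from the separated molecules, by 0.5 kcal/mol: the two values count as about the same. And for the remaining level, in electronic energy in the gas phase, the change from B3LYP-D3(BJ)/def2-SVP to M06-2X/6-311+G(d,p)//B3LYP-D3(BJ)/def2-SVP raises the barrier, counted from the separated molecules, by 5.9 kcal/mol.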